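`C[C:4]1=[C:7](OC(F)(F)F)[C@H:1]2CC[C@@H:2]1[C:9]2=[O:5]`

The bonds that have to be broken are C1-C9 and C2-C9, in this reaction: `C[C:4]1=[C:7](OC(F)(F)F)[C@H:1]2CC[C@@H:2]1[C:9]2=[O:5]>>C[C:4]1=[CH:2]CC[CH:1]=[C:7]1OC(F)(F)F.[C-:9]#[O+:5]`. The step drawn here, read from left to right, is a cheletropic loss of carbon monoxide from a cyclic ketone to a diene. On the left stands one molecule, a bicyclic ketone: a six-membered carbon ring spanned by a single carbonyl carbon. C9 carries the carbonyl oxygen O5 and is bonded to C1 and C2, and each of those two carbons has one hydrogen. C1 and C2 are also linked through two methylene carbons, and through the pair C7 and C4, which are joined by a double bond. C7 carries a trifluoromethoxy group through its oxygen, and C4 carries a methyl group. On the right stand two molecules. One is the diene `C[C:4]1=[CH:2]CC[CH:1]=[C:7]1OC(F)(F)F`, a six-membered ring with two carbon-carbon double bonds. The other is carbon monoxide, `[C-:9]#[O+:5]`, made up of C9 and O5. No new bond joins two atoms that stand apart in the reactant. C1-C7 rises to a double bond, and so does C4-C2, while C7-C4 drops to a single bond. C9-O5, double in the ketone, is drawn triple in carbon monoxide, with the negative formal charge on C9 and the positive one on O5. The geometries come from B3LYP-D3(BJ)/def2-SVP and stay the same at both levels; the energies are electronic, in the gas phase; a reaction energy is the difference between the separate, relaxed molecules of the two sides. From B3LYP-D3(BJ)/def2-SVP to ωB97M-V/def2-TZVP this step's reaction energy goes from 10.6 kcal/mol to 7.1 kcal/mol: a shift of -3.5 kcal/mol. Within the class, over 454 counted steps, the shift has its median at -4.6 kcal/mol; -6.5 kcal/mol to -3.4 kcal/mol holds eight of ten; among those counted, this step lies inside that span. With a further step of this class in hand, the class's rule gives that step's reaction energy at ωB97M-V/def2-TZVP as the one at B3LYP-D3(BJ)/def2-SVP less 4.6 kcal/mol, usually to within 1.9 kcal/mol, as far as that span reaches from the median; that margin is on the change of level alone. This step by the rule: 10.6 kcal/mol less 4.6 kcal/mol comes to 6.0 kcal/mol, against 7.1 kcal/mol at ωB97M-V/def2-TZVP; the two values lie 1.1 kcal/mol apart, inside the margin.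

How often such an estimate holds was counted on some computed cases of the class; for further cases it may hold less often.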